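Groups around the reacting atoms, straight off the drawing: `COc1ccc(cc1)-c1c[c:1]([Cl:8])n(c(c1)=O)-c1cccc(Cl)c1.[n-:2]1nccc1>>Clc1cc(ccc1)-n1[c:1](-[n:2]2nccc2)cc(cc1=O)-c1ccc(OC)cc1.[Cl-:8]`. C1 sits in a six-membered ring. It carries Cl8 and is bonded to the ring nitrogen, which bears a chlorophenyl group. The other neighbour of that nitrogen is the carbonyl carbon. On its remaining side C1 has a ring carbon with one hydrogen, and the next ring carbon along bears the methoxyphenyl group. N2 is the negatively charged nitrogen of the five-membered pyrazolide ring, with a second nitrogen beside it. Two bonds change: C1-N2 forms and C1-Cl8 breaks.

As drawn, the step is an attack of an anion on an aromatic carbon that carries a halogen.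

From the structures one would expect attack at C1 to push negative charge onto the ring carbons and from there into the carbonyl group. The forecaster thought the chlorophenyl group would make C1 more electrophilic. It judged the methoxyphenyl group a mild donor that would slightly oppose the charge. The forecaster reasoned that pyrazolide would be no fierce nucleophile, and that chloride would be a far more stable anion. The forecaster pictured a transition state with C1-Cl8 clearly stretched and C1-N2 longer than in the product. Some attraction between the partners should be lost as the anion comes onto C1. The ring should lose conjugation too, and the forecaster expected the barrier to pay for both.

Now the saddle point. The optimised structures have C1-Cl8 measuring 1.72 Å at the path's reactant end and 2.00 Å for C1-N2 and 1.78 Å for C1-Cl8 at the transition state. For the other bond the computation shows C1-N2 at 1.42 Å at the product end of the path. On C1-N2, the blind forecast of 1.85 Å for C1-N2 at the saddle was 0.15 Å too short. The forecast of 2.10 Å for C1-Cl8 was 0.32 Å too long.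

Next, how far each bond has changed. Wiberg bond orders and charges are from GFN2-xTB. The saddle point carries C1-N2 with a bond order of 0.36 at the transition state and C1-Cl8 with a bond order of 0.90.

Which partner gives electrons? The pyrazolide has given up charge at the saddle point, and the substrate has taken up charge at the saddle point.

Now the energies. Gas-phase electronic energy is meant, counted from the two partners' complex, where nothing else is named. The source of both geometries and energies is OrbMol v2 (a neural network potential). The computation returns an 8.9 kcal/mol barrier. The blind guess of 16.0 kcal/mol for the barrier lay 7.1 kcal/mol too high. For the whole step the computed figure is a reaction energy that comes to -33.9 kcal/mol between the minima at either end, the products staying together as one complex. The path was followed from a single starting conformer. The potential was trained to match ωB97M-V in def2-TZVPD. To match DFT on steps of this kind, the energy of the saddle point was lowered by three tenths of a kcal/mol.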